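`CC[C:3](=[C:4]=[O:6])[C:7](C)=[O:8].[CH2:9]=[O:1]>>CC[C:3]1=[C:7](C)[O:8][CH2:9][O:1][C:4]1=[O:6]`

`CC[C:3](=[C:4]=[O:6])[C:7](C)=[O:8].C[CH:9]=[O:1]>>CC[C:3]1=[C:7](C)[O:8][C@@H:9](C)[O:1][C:4]1=[O:6]`

One class holds both reactions shown: taken from left to right as drawn, either one is a [4+2] cycloaddition of an alpha-oxoketene with a carbonyl compound to a 1,3-dioxin-4-one.

One thing differs: on C9 of the carbonyl partner, the hydrogen member carries a hydrogen where the methyl member carries a methyl group. The left-hand side of each reaction is two molecules. One is the same alpha-oxoketene in both: C3 bears an ethyl group, is double-bonded to the ketene carbon C4, which carries O6, and is singly bonded to C7, the acetyl carbon with its methyl group and O8. The other is the carbonyl partner, C9 double-bonded to O1: formaldehyde in the hydrogen member, acetaldehyde in the methyl member. The right-hand side of each is one molecule, a six-membered ring running C3, C7, O8, C9, O1, C4, with O6 as the carbonyl oxygen on C4. No bond is gone outright in either reaction, and two bonds form: O8-C9 and C4-O1. C7-C3 rises to a double bond. O8-C7, C3-C4 and C9-O1 each drop to a single bond. The varied group sits directly on C9, an atom whose bonds change, on both sides: on the left on the carbonyl carbon, on the right on the ring carbon between O8 and O1, which the methyl member's product has drawn as a stereocentre.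

Neither the level nor the medium changes: each number is a reaction energy at B3LYP-D3(BJ)/def2-SVP in the gas phase; structures are not part of the comparison: reactants and products are those of B3LYP-D3(BJ)/def2-SVP, and so are the harmonic frequencies; either member's reaction energy is a difference between the separate, relaxed molecules of the two sides: right-hand side less left-hand side; lower means more negative or less positive, and a lower member is named only where the two differ by more than 1.0 kcal/mol; in the free energies the temperature is 298.15 K and each molecule is an ideal gas at 1 atm; a product that is one molecule has less free motion than the two reactants had, and only the free energy counts that loss of entropy.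

In electronic energy the hydrogen member shows a reaction energy of -37.0 kcal/mol, the methyl member one of -34.2 kcal/mol: the hydrogen member is lower in reaction energy by 2.8 kcal/mol.

In free energy, -17.2 kcal/mol is computed as the reaction energy of the hydrogen member, -14.3 kcal/mol as that of the methyl member: the hydrogen member is lower in reaction energy by 2.9 kcal/mol.

The difference, the methyl member's reaction energy less the hydrogen member's, is what a formal exchange would cost or give: the methyl member's reaction forwards together with the hydrogen member's backwards.

On going from electronic energy to free energy the reaction energy of the hydrogen member shifts by +19.8 kcal/mol, the one of the methyl member by +19.9 kcal/mol; the difference reads +2.8 kcal/mol in electronic energy and +2.9 kcal/mol in free energy and so changes by 0.1 kcal/mol.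

Within the class (824 counted pairs from 468 reactions), signs aside, the median is 19.7 kcal/mol for a reaction energy's shift and 0.4 kcal/mol for a difference's change, and 0.8 kcal/mol bounds the change in eight pairs out of ten; for the 551 pairs that can be ranked in electronic energy, the ranking in free energy is the same in 498, reversed in 3 and too close to call in 50; this pair was itself counted.

Given a further pair from this class, no correction is applied: the difference in electronic energy is taken over in free energy, and eight times out of ten that misses by 0.8 kcal/mol or less; in 498 of the 551 ranked pairs the lower member stays the same; for a single reaction energy the median shift is 19.7 kcal/mol, two times the difference's 0.4 kcal/mol or more; the accuracy of the harmonic treatment is not what these counts test.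

Carried over unchanged, this pair's difference would be off by 0.1 kcal/mol, within the 0.8 kcal/mol allowed; and the hydrogen member keeps the lower reaction energy from electronic energy to free energy.

How often such an estimate holds was counted on some computed cases of the class; for further cases it may hold less often.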